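Let us put the step on the board: `N#Cc1ccc([N:9]=[N+:3]=[N-:7])cc1.CO[C:2](C)=[CH2:1]>>CO[C@:2]1(C)[N:9](c2ccc(C#N)cc2)[N:3]=[N:7][CH2:1]1`.

At first sight the forecaster reasoned that the methoxy group on C2 would pile electron density onto the terminal carbon C1. The step drawn here, read from left to right, is a 1,3-dipolar cycloaddition of an azide to an alkene. Partner A is `N#Cc1ccc([N:9]=[N+:3]=[N-:7])cc1`, which bears N3, N7 and N9, and partner B is `[CH2:1]=[C:2](C)OC`, which bears C1 and C2.

We read the drawing before we go on. N9 carries the aryl ring with the cyano group in the para position, N3 is the central nitrogen of the azide, and N7 is its terminal nitrogen. C2 carries the methoxy group and a methyl group, while C1 is the methylene end of the double bond. Two new bonds form, N9-C2 and N7-C1, and a five-membered ring closes through C2, N9, N3, N7 and C1.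

Now we can follow the forecaster's line of thought across the board. The forecaster pictured C1 as the nucleophilic carbon and C2 as the carbon that would carry positive charge. To the forecaster the azide would be polarised the other way with N7 as its electrophilic end. The cyano group was thought to pull density out of the azide and to lower its accepting orbital. The forecaster concluded that the filled orbital of partner B should feed the empty orbital of partner A at the pair N7-C1. The forecaster expected N7-C1 to form ahead of N9-C2 and to be the shorter bond at the saddle point. The forecaster reasoned that this good match should bring the barrier below that of an unactivated alkene with a plain aryl azide. That barrier was thought of as a free energy counted from the complex of the two partners. The forecaster judged that a transition state of this polar kind should come early, before much of the ring geometry would be set.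

Now we turn to the calculation. The optimised structure is a saddle point with a single imaginary frequency of 308i cm-1. Let us take the two forming bonds one at a time, beginning at the methylene end of the alkene. There the structure has N7-C1 measuring 2.03 Å at the transition state. The forecast of 2.05 Å for N7-C1 proved 0.02 Å too long, which counts as a hit.

Now the other side of the ring, where the aryl nitrogen meets the carbon bearing the methoxy group. Here we read N9-C2 measuring 2.35 Å. The forecast of 2.45 Å for N9-C2 proved 0.10 Å too long, which counts as a hit. In the finished ring the calculation has N9-C2 measuring 1.47 Å at the product end of the path and N7-C1 measuring 1.47 Å.

Lengths are one yardstick, and we want a second one on the board. For that second yardstick we agree on terms: the bond orders are of Wiberg's kind, in the IAO basis and the charges are IAO charges, at B3LYP-D3(BJ)/def2-SVP. The saddle point has N7-C1 with a bond order of 0.44 at the transition state and N9-C2 with a bond order of 0.20. Turned into progress, N7-C1 stands at 44% of its change in bond order, and N9-C2 stands at 21% of its change in bond order. On average the two forming bonds stand at 33% of their change in bond order. The blind forecast that the transition state would be early holds: the saddle point is early.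

What of the bonds already present in the two partners? The same structure has N9-N3 with a bond order of 1.35 at the transition state, N3-N7 with a bond order of 2.03 and C2-C1 with a bond order of 1.42. As for the sequence, along the path N7-C1 changes before N9-C2. We note the flow of electrons across the gap as well: partner B has given up 0.25 e of charge at the transition state, and partner A has taken up 0.25 e of charge at the transition state. Next we write the frontier orbitals on the board. The gap from the HOMO of partner B to the LUMO of partner A at B3LYP-D3(BJ)/def2-SVP, 4.0 eV, is smaller than the gap from the HOMO of partner A to the LUMO of partner B at B3LYP-D3(BJ)/def2-SVP, 7.9 eV.

Energies come next, and we fix their terms here: unless something else is named, an energy here is a free energy (low modes after Grimme, 1 M) at ωB97X-D/def2-TZVP on geometries from B3LYP-D3(BJ)/def2-SVP in the gas phase and a barrier is counted from the complex of the two partners. What does it take to bend each partner into its saddle-point shape? The electronic distortion energy of partner B at B3LYP-D3(BJ)/def2-SVP in the gas phase, 8.4 kcal/mol, is smaller than that of partner A, 25.2 kcal/mol. Against that stands an electronic interaction energy of -23.0 kcal/mol between the two distorted partners at the transition state at B3LYP-D3(BJ)/def2-SVP in the gas phase.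

Over the whole step, closing the ring comes out at a -16.5 kcal/mol reaction energy in free energy (low modes after Grimme, 1 M) between the minima at the two ends of the path at ωB97X-D/def2-TZVP//B3LYP-D3(BJ)/def2-SVP in the gas phase.

That leaves the height of the pass. One figure on the board is a barrier that comes to 10.7 kcal/mol in electronic energy above the separated molecules at B3LYP-D3(BJ)/def2-SVP in the gas phase. The calculation also arrives at a barrier that comes to 26.8 kcal/mol in free energy (low modes after Grimme, 1 M) above the complex of the two partners at ωB97X-D/def2-TZVP//B3LYP-D3(BJ)/def2-SVP in the gas phase. The blind forecast of 21.0 kcal/mol for the barrier in free energy (low modes after Grimme, 1 M) above the complex of the two partners at ωB97X-D/def2-TZVP//B3LYP-D3(BJ)/def2-SVP in the gas phase proved 5.8 kcal/mol too low.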